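`C=C/[CH:8]=[N+:1](\C)[CH2-:5].CC(C)[C:7]#[CH:2]>>C=C[C@@H:8]1[N:1](C)[CH2:5][C:7](C(C)C)=[CH:2]1`

`C=C/[CH:8]=[N+:1](\C)[CH2-:5].CO[C:7]#[CH:2]>>C=C[C@@H:8]1[N:1](C)[CH2:5][C:7](OC)=[CH:2]1`

The two reactions shown share their class: either one, taken from left to right as drawn, is a 1,3-dipolar cycloaddition of an azomethine ylide to an alkyne.

Both reactions start from the same azomethine ylide, a chain of C8, N1 and C5 with a double bond C8-N1, a positive charge on N1 and a negative charge on C5; C8 carries a vinyl group and N1 a methyl group. The partner on the left-hand side is in each case a terminal alkyne, with the triple bond C2-C7, a hydrogen on C2 and the varied group on C7. On the right-hand side stands one molecule with a ring of five atoms: N1, C5, C7, C2 and C8. Two bonds form, C8-C2 and C5-C7, and these close the ring. No bond is gone. C8-N1 drops to a single bond, C2-C7 is a double bond on the right-hand side, and the charges on N1 and C5 are gone. The one thing changed is the group on C7: the isopropyl member has an isopropyl group there, bound through its central carbon, and the methoxy member has a methoxy group, bound through oxygen. On both sides that group stands directly on C7, an atom whose bonds change: at one end of the triple bond on the left-hand side, and on the ring double bond, with C7 bonded to C5, on the right-hand side.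

What is compared throughout is the reaction energy at B3LYP-D3(BJ)/def2-SVP in the gas phase; reactants and products keep the structures optimised at B3LYP-D3(BJ)/def2-SVP, where their harmonic frequencies are computed as well; for both members the reaction energy is taken between the separate, relaxed molecules of the two sides, right-hand side less left-hand side; which member has the lower, that is the more negative, reaction energy is said only for differences above 1.0 kcal/mol; the zero-point-corrected energy of a molecule is its electronic energy together with what its harmonic vibrations hold at absolute zero.

The reaction energies in electronic energy are -76.9 kcal/mol (the isopropyl member) and -87.9 kcal/mol (the methoxy member); the two differ by 11.0 kcal/mol, with the methoxy member the lower.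

Taken in the zero-point-corrected energy, the reaction energy is -72.1 kcal/mol in the isopropyl member's case and -82.7 kcal/mol in the methoxy member's; the two differ by 10.6 kcal/mol, with the methoxy member the lower.

Subtracting the isopropyl member's reaction energy from the methoxy member's gives the energy of a formal exchange: the methoxy member's reaction forwards, the isopropyl member's backwards.

From electronic energy to the zero-point-corrected energy, +4.8 kcal/mol is the shift of the isopropyl member's reaction energy and +5.2 kcal/mol that of the methoxy member's; the difference reads -11.0 kcal/mol in electronic energy and -10.6 kcal/mol in the zero-point-corrected energy and so changes by 0.4 kcal/mol.

Within the class (876 counted pairs from 582 reactions), a pair's difference changes by a median of 0.3 kcal/mol, against 4.7 kcal/mol for a reaction energy alone, both as sizes; in eight pairs out of ten the change is 0.7 kcal/mol or less; 763 pairs can be ranked in electronic energy, and in the zero-point-corrected energy the ranking is unchanged in 748, reversed in none and lost, as too close, in 15; this pair was itself counted for the class.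

In the case of one more pair from this class, take the difference in the zero-point-corrected energy to be its value in electronic energy: within 0.7 kcal/mol of that value eight times out of ten; of the 763 ranked pairs the ranking survives in 748; for a single reaction energy the median shift is 4.7 kcal/mol: at least twice a difference's 0.3 kcal/mol; the accuracy of the harmonic treatment is not what these counts test.

Held against that rule, this pair's difference changes by 0.4 kcal/mol, within the rule's 0.7 kcal/mol; and the methoxy member keeps the lower reaction energy from electronic energy to the zero-point-corrected energy.

How often such an estimate holds was counted on some computed cases of the class; for further cases it may hold less often.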